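Which bonds change in `C[B-:4](C)([CH2:7][CH:9]=[CH2:8])[N+:1](C)=[CH2:2]>>C[B:4](C)[N:1](C)[CH2:2][CH2:8][CH:9]=[CH2:7]`, and how high is the barrier of this step?

C8-C2 has to form and C7-B4 has to break. The step drawn here, read from left to right, is a transfer of the allyl group from boron to the imine carbon within the adduct of an allylborane with an imine, over a ring of six, giving an aminoborane.

In the reactant `[CH2:8]=[CH:9][CH2:7][B-:4](C)(C)[N+:1](=[CH2:2])C`, B4 carries a formal negative charge and bears two methyl groups, N1 and the allyl group, which is attached through its methylene carbon C7. C7 is joined to C9, and C9 is joined by a double bond to the terminal methylene carbon C8. N1 carries a formal positive charge, a methyl group and a double bond to the methylene carbon C2. The product is `[CH2:7]=[CH:9][CH2:8][CH2:2][N:1](C)[B:4](C)C`. C8-C2 is the new bond, C9-C7 rises to a double bond, and C8-C9 and N1-C2 drop to single bonds. B4, left with two methyl groups and N1, and N1 itself bear no formal charge. At the saddle point the ring of the reacting atoms is a chair.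

The geometries come from B3LYP-D3(BJ)/def2-SVP; the barriers, electronic energies in the gas phase, count from the reactant at its lowest located minimum. 5.8 kcal/mol at M06-2X/def2-TZVP, 6.7 kcal/mol at ωB97M-V/def2-TZVP: this step's barrier moves by +0.9 kcal/mol between the two. Computed alike, 192 steps of its class show a median move of +0.9 kcal/mol; the middle eight tenths reach from +0.5 kcal/mol to +1.2 kcal/mol: this step lies inside that span. Take what M06-2X/def2-TZVP gives for the barrier of a next step computed alike, add the class's median, and the result estimates the ωB97M-V/def2-TZVP barrier within an allowance of 0.4 kcal/mol: in eight of ten cases or more a counted step stayed within the allowance. Left as it stands, this step's 5.8 kcal/mol at M06-2X/def2-TZVP lies 0.9 kcal/mol from its barrier at ωB97M-V/def2-TZVP; the median puts the sum at 6.7 kcal/mol, a distance of 0.0 kcal/mol: within the allowance. This step is itself among the 192 steps counted.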